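Let us start with what is drawn on the board. One partner is `C[CH:8]=[N+:5]=[N-:1]`: C8 carries a methyl group and a hydrogen, N5 sits in the middle with the formal positive charge, and N1 is the terminal nitrogen with the formal negative charge. The other partner is `C/[CH:7]=[CH:4]/C=O`: C7 bears a methyl group, C4 bears the aldehyde group, and the two groups stand trans across the double bond.

Now we look at the product, `C[C@H:8]1[N:5]=[N:1][C@@H:7](C)[C@@H:4]1C=O`. Two bonds are new. C8-C4 forms, which joins the methyl-bearing carbon of one partner to the aldehyde-bearing carbon of the other. N1-C7 forms, which ties the terminal nitrogen to the methyl-bearing alkene carbon. Along with this, C8-N5 drops to a single bond and C4-C7 drops to a single bond. At the saddle point the reacting atoms form a ring of five atoms, and the calculation finds the aldehyde's carbonyl group s-trans to the reacting C4-C7 double bond.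

The saddle point and the minima on both sides of it are optimised at B3LYP-D3(BJ)/def2-SVP; every other level we bring in is a single point on those geometries. That leaves us with the questions for today. How high is the barrier for this step? And how does that number differ once we change the level under the same set of geometries?

Before any energy goes on the board, we fix our convention: what follows is electronic energy at B3LYP-D3(BJ)/def2-SVP in the gas phase wherever nothing else is named, with each barrier counted from the separated molecules.

We take the shifts before the barriers themselves. For this saddle point the calculation finds that going from B3LYP-D3(BJ)/def2-SVP to M06-2X/def2-TZVP//B3LYP-D3(BJ)/def2-SVP, in electronic energy in the gas phase, raises the barrier, counted from the separated molecules, by 4.4 kcal/mol. Next we turn to the range-separated level, where going from B3LYP-D3(BJ)/def2-SVP to ωB97X-D/def2-TZVP//B3LYP-D3(BJ)/def2-SVP, in electronic energy in the gas phase, raises the barrier, counted from the separated molecules, by 5.4 kcal/mol.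

Now we can write the barriers side by side, with the remaining small-basis level among them: on the geometries optimised at B3LYP-D3(BJ)/def2-SVP, the saddle point's and those of the minima on both sides, the barrier in electronic energy above the separated molecules in the gas phase comes to 8.3 kcal/mol at B3LYP-D3(BJ)/def2-SVP, 12.7 kcal/mol at M06-2X/def2-TZVP, 7.2 kcal/mol at PBE0-D3(BJ)/def2-SVP and 13.6 kcal/mol at ωB97X-D/def2-TZVP.

What about the energy of the whole step, from the two partners to the ring product? At the geometry's own level we obtain a -31.5 kcal/mol reaction energy in electronic energy between the separate, relaxed molecules of the two sides at B3LYP-D3(BJ)/def2-SVP in the gas phase. The next line on the board holds a -34.4 kcal/mol reaction energy in electronic energy between the separate, relaxed molecules of the two sides at M06-2X/def2-TZVP//B3LYP-D3(BJ)/def2-SVP in the gas phase. Under it we write a -39.6 kcal/mol reaction energy in electronic energy between the separate, relaxed molecules of the two sides at PBE0-D3(BJ)/def2-SVP//B3LYP-D3(BJ)/def2-SVP in the gas phase. The last entry for this step is a -35.6 kcal/mol reaction energy in electronic energy between the separate, relaxed molecules of the two sides at ωB97X-D/def2-TZVP//B3LYP-D3(BJ)/def2-SVP in the gas phase.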